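Two bonds concern us in `C/[C:4](=[CH:2]/[C:9](c1ccc(F)cc1)=[O:7])[O:1][CH:8]=O>>C[C:4](/[CH:2]=[C:9](/c1ccc(F)cc1)[O:7][CH:8]=O)=[O:1]`: O7-C8 forms and O1-C8 breaks. C8, the carbon that bears a hydrogen and its own carbonyl oxygen, leaves O1 and ends on O7. The chain between the two oxygens has to answer. C4-O1 rises to a double bond, and O7-C9 drops to a single bond. C9-C2 gains double-bond character, and C2-C4 drops to a single bond. The methyl group stays on C4 and the fluorophenyl ring stays on C9.

The step drawn here, read from left to right, is a 1,5-shift of an acyl group between the two oxygens of an enol ester of a 1,3-dicarbonyl compound.

Now, colleagues, we want the height of this saddle point. But which height do we mean? What becomes of the number as we leave the bare electronic energy and bring in the thermal terms one at a time? Does the treatment of the low modes touch it? Does the standard state? And from where do we start the count?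

The setting, unless another is named: electronic energy, ωB97M-V/def2-TZVP//B3LYP-D3(BJ)/def2-SVP, the gas phase; a barrier is measured from the reactant at its lowest located minimum.

On that footing, the calculation gives the step a barrier in electronic energy above the reactant at its lowest located minimum at ωB97M-V/def2-TZVP//B3LYP-D3(BJ)/def2-SVP in the gas phase that comes to 11.6 kcal/mol.

Let us now walk along the kinds of energy, one at a time. Zero-point energy is the vibrational energy that a molecule keeps even in its lowest quantum state. With that term in place, we write down a barrier in electronic energy with zero-point energy above the reactant at its lowest located minimum at ωB97M-V/def2-TZVP//B3LYP-D3(BJ)/def2-SVP in the gas phase that comes to 11.3 kcal/mol. Enthalpy comes next, and the board now carries a barrier in enthalpy above the reactant at its lowest located minimum at ωB97M-V/def2-TZVP//B3LYP-D3(BJ)/def2-SVP in the gas phase that comes to 10.7 kcal/mol. Then we reach the free energy, where we have a barrier in free energy (harmonic, 1 atm) above the reactant at its lowest located minimum at ωB97M-V/def2-TZVP//B3LYP-D3(BJ)/def2-SVP in the gas phase that comes to 12.7 kcal/mol. The low modes are a choice of their own, and with them we write a barrier in free energy (low modes after Grimme, 1 atm) above the reactant at its lowest located minimum at ωB97M-V/def2-TZVP//B3LYP-D3(BJ)/def2-SVP in the gas phase that comes to 12.1 kcal/mol. The standard state remains, and here we find a barrier in free energy (harmonic, 1 M) above the reactant at its lowest located minimum at ωB97M-V/def2-TZVP//B3LYP-D3(BJ)/def2-SVP in the gas phase that comes to 12.7 kcal/mol. Beside it goes a barrier in free energy (low modes after Grimme, 1 M) above the reactant at its lowest located minimum at ωB97M-V/def2-TZVP//B3LYP-D3(BJ)/def2-SVP in the gas phase that comes to 12.1 kcal/mol. One shift also belongs on the board: the barrier, counted from the reactant at its lowest located minimum, rises by 1.1 kcal/mol when free energy (harmonic, 1 atm) takes the place of electronic energy at B3LYP-D3(BJ)/def2-SVP in the gas phase.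

Now the start of the count. One molecule enters this step, and every barrier so far counts from the reactant at its lowest located minimum. The minimum at the reactant end of the path is a starting point of its own, and from there the calculation has a barrier in electronic energy above the minimum at the reactant end of the path at ωB97M-V/def2-TZVP//B3LYP-D3(BJ)/def2-SVP in the gas phase that comes to 11.6 kcal/mol.

Where does the step lead? The far end is `C[C:4](=[O:1])/[CH:2]=[C:9](\[O:7][CH:8]=O)c1ccc(F)cc1`, with C8 on O7.

The path carries a reaction energy of 0.6 kcal/mol in electronic energy between the minima at the two ends of the path at B3LYP-D3(BJ)/def2-SVP in the gas phase.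

It also carries a reaction energy of 0.8 kcal/mol in electronic energy between the minima at the two ends of the path at ωB97M-V/def2-TZVP//B3LYP-D3(BJ)/def2-SVP in the gas phase.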